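Notes to self on this fragmentation. Start with what the drawing of `[H]/[N:9]=[NH+:4]/[N-:6][CH2:2][C:5](N)=O` shows. A chain of three nitrogens, N9, N4 and N6, ends on the methylene carbon C2, and C2 carries the primary amide group through its carbonyl carbon C5. N4 sits in the middle of the chain, bears H4 and a formal positive charge, and is drawn with a double bond to N9. Its neighbour N6 bears the formal negative charge and is the atom joined to C2. So the charged pair stands right next to the carbon that holds the amide.

The products are `[H]/[N:9]=[N:4]/[N:6]=[CH2:2]` and `N[CH:5]=O`. Reading across: H4-N4 breaks, C5-C2 breaks, and C5-H4 forms, which turns the amide fragment into a molecule of its own with H4 on the carbonyl carbon. C2-N6 rises to a double bond, and both formal charges are gone in the nitrogen chain that remains.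

All structures along the path, meaning the saddle point and the two minima beside it, were optimised at B3LYP-D3(BJ)/def2-SVP; every other level is a single point on those structures.

Open questions for these notes. How high is the barrier at the level of the geometries? What does each of the other levels give for it? What does each give for the reaction energy? By how much does each shift the barrier?

Convention before any energy: unless something else is named, an energy here is an electronic energy at B3LYP-D3(BJ)/def2-SVP in the gas phase, and a barrier is counted from the minimum at the reactant end of the path.

On the barriers, the barrier in electronic energy above the minimum at the reactant end of the path in the gas phase, always with the saddle point and the minima on both sides as optimised at B3LYP-D3(BJ)/def2-SVP, comes to 50.3 kcal/mol at B3LYP-D3(BJ)/def2-SVP, 51.0 kcal/mol at B3LYP/def2-SVP, 56.9 kcal/mol at M06-2X/def2-TZVP and 57.0 kcal/mol at ωB97M-V/def2-TZVP.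

Now the reaction energies, in the same order of levels. At the level of the geometries the step has a 7.5 kcal/mol reaction energy in electronic energy between the minima at the two ends of the path at B3LYP-D3(BJ)/def2-SVP in the gas phase. With the dispersion term left out it has a 6.6 kcal/mol reaction energy in electronic energy between the minima at the two ends of the path at B3LYP/def2-SVP//B3LYP-D3(BJ)/def2-SVP in the gas phase. Next comes a 6.0 kcal/mol reaction energy in electronic energy between the minima at the two ends of the path at M06-2X/def2-TZVP//B3LYP-D3(BJ)/def2-SVP in the gas phase. The fourth entry is a 5.0 kcal/mol reaction energy in electronic energy between the minima at the two ends of the path at ωB97M-V/def2-TZVP//B3LYP-D3(BJ)/def2-SVP in the gas phase.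

Then the shifts of the barrier. For the dispersion term, at B3LYP-D3(BJ)/def2-SVP, in electronic energy, the D3(BJ) dispersion term moves the barrier, counted from the minimum at the reactant end of the path, by 0.7 kcal/mol, which counts as about the same. For the next level, going from B3LYP-D3(BJ)/def2-SVP to M06-2X/def2-TZVP//B3LYP-D3(BJ)/def2-SVP, in electronic energy in the gas phase, raises the barrier, counted from the minimum at the reactant end of the path, by 6.6 kcal/mol. And finally, going from B3LYP-D3(BJ)/def2-SVP to ωB97M-V/def2-TZVP//B3LYP-D3(BJ)/def2-SVP, in electronic energy in the gas phase, raises the barrier, counted from the minimum at the reactant end of the path, by 6.7 kcal/mol.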